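Look at the groups on the reacting atoms in `N#[C:1][C:8](=O)[N:7](N)[C:4]#N>>N#[C:1][C:4]#N.N[N:7]=[C:8]=O`. You find two cyano groups: C1 is the carbon of one and is bonded to the carbonyl carbon C8, while C4 is the carbon of the other and is bonded to N7. This step is classed by the bonds that change in it: a carbon-carbon bond forms, a carbon-carbon bond breaks, a carbon-nitrogen bond breaks and a carbon-nitrogen single bond becomes a double bond; the other members are steps that start from one molecule, taken from two public data sets and computed anew, that share this pattern. Of a structure only the changing bonds, and which of them have an atom in common, decide on membership; 10 non-hydrogen atoms is the largest member's size. What is this molecule, `N#[C:1][C:8](=O)[N:7](N)[C:4]#N`? It is one open chain with the carbonyl group at C8 bonded to N7, and N7 bears an amino group as its third substituent. Which bonds change? C1-C8 breaks and N7-C4 breaks, so both cyano groups come free of the rest of the molecule. C1-C4 forms, joining the two cyano carbons to each other, and N7-C8 rises to a double bond. How do the atoms stand at the saddle point? C1, C8, N7 and C4 form a ring of four atoms there. What comes out? Two molecules: cyanogen, `N#CC#N`, and an isocyanate, `N[N:7]=[C:8]=O`, in which C8 now bears double bonds to N7 and to oxygen, with the amino group on N7. Geometries from B3LYP-D3(BJ)/def2-SVP; on them electronic energies in the gas phase, barriers from the minimum at the reactant end of the path. The barrier of this step: 69.0 kcal/mol at M06-2X/def2-TZVP; 67.8 kcal/mol at ωB97M-V/def2-TZVP; the move, -1.2 kcal/mol. For that change the class's median is -0.3 kcal/mol over 162 steps computed alike; eight of ten lie between -1.4 kcal/mol and +1.0 kcal/mol; this step lies inside that span. A small median move, -0.3 kcal/mol: the allowance is what to mind; what carries over to a next step computed alike is the barrier at M06-2X/def2-TZVP plus the class's median, with an allowance of 1.3 kcal/mol, as an estimate of the barrier at ωB97M-V/def2-TZVP: it held in eight of ten or more of these steps. If nothing is added, this step's barrier at M06-2X/def2-TZVP is 1.2 kcal/mol off the one at ωB97M-V/def2-TZVP; the sum with the median, 68.7 kcal/mol, is 0.9 kcal/mol off, within the allowance. This step is itself among the 162 steps counted.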